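In this case the forecaster had the drawn reaction before it, `[CH:7]#[N+:4][CH2-:9].C/[CH:3]=[CH:6]\C1CCC1>>C[C@H:3]1[CH2:9][N:4]=[CH:7][C@H:6]1C1CCC1`, together with the level, the medium and the list of bonds that change. Every computed number stayed out of its sight, so the height of the path and the shape of the saddle point were open questions.

As drawn, from left to right, this step is a 1,3-dipolar cycloaddition of a nitrile ylide to an alkene.

Partner A is `[CH:7]#[N+:4][CH2-:9]`, which bears N4, C7 and C9, and partner B is `C/[CH:3]=[CH:6]\C1CCC1`, which bears C3 and C6.

The drawing can be read directly. C7 is the carbon triply bonded to N4, and C9 is the methylene carbon on N4, with the formal negative charge. In partner B the double bond is drawn cis, C3 bears a methyl group and C6 bears a cyclobutyl group. Two bonds form, C7-C6 and C9-C3, and they close a five-membered ring in which N4 is doubly bound to C7 and the C6-C3 double bond has become single.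

The forecaster reasoned that the methylene end C9 would carry the nucleophilic density and that the C9-C3 bond should therefore be the shorter of the two at the saddle point, but the premise is probably mistaken, since the nucleophilic end of this nitrile ylide is usually taken to be C7. The forecaster argued that C7 should stay back because it is held linear, and that the C7-C6 distance should still be long. The forecaster also judged that the cyclobutyl group on C6 would keep the C7 end away, while the methyl group on C3 should let the dipole lean toward that carbon. The forecaster reasoned that alkyl groups would neither activate nor strongly deactivate the alkene, and that this should fix the height of the barrier. The forecaster concluded that a very exothermic step should reach its saddle point early, with both forming bonds still long.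

The computed path can now be taken in turn, starting with its overall form. The path has a single stage, and the saddle point carries a single imaginary frequency of 405i cm-1.

Energies are given in electronic energy at ωB97M-V/def2-TZVP//B3LYP-D3(BJ)/def2-SVP in the gas phase and a barrier is counted from the complex of the two partners, unless something else is named. Among the frontier orbitals of the separate molecules, the calculation places the HOMO of partner A at -5.8 eV at B3LYP-D3(BJ)/def2-SVP and the HOMO of partner B at -6.5 eV at B3LYP-D3(BJ)/def2-SVP. The gap from the HOMO of partner A to the LUMO of partner B at B3LYP-D3(BJ)/def2-SVP, 6.2 eV, and the gap from the HOMO of partner B to the LUMO of partner A at B3LYP-D3(BJ)/def2-SVP, 6.1 eV, are about the same.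

The energy of the crossing comes next. The step has a barrier of 11.8 kcal/mol above the complex of the two partners, in electronic energy at ωB97M-V/def2-TZVP//B3LYP-D3(BJ)/def2-SVP in the gas phase. The blind forecast of 12.0 kcal/mol for the barrier in electronic energy above the complex of the two partners at ωB97M-V/def2-TZVP//B3LYP-D3(BJ)/def2-SVP in the gas phase came out 0.2 kcal/mol too high, which counts as a hit. Over the whole step the calculation arrives at a -72.5 kcal/mol reaction energy between the minima at the two ends of the path, in electronic energy at ωB97M-V/def2-TZVP//B3LYP-D3(BJ)/def2-SVP in the gas phase.

The geometry of the saddle point is the next matter. The optimised structure has C7-C6 at 2.43 Å at the transition state, and the forecast of 2.55 Å for C7-C6 came out 0.12 Å too long, which counts as a hit. At the opposite end of the dipole the geometry shows C9-C3 at 2.44 Å. The forecast of 2.20 Å for C9-C3 came out 0.24 Å too short. The new ring ends up with C7-C6 at 1.52 Å at the product end of the path and C9-C3 at 1.55 Å.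

The electronic description adds to these distances. By bond order is meant the Wiberg bond order in the IAO basis, by charge the IAO charge, at B3LYP-D3(BJ)/def2-SVP. Inside the partners, the saddle point shows a C6-C3 bond order of 1.64 at the transition state and an N4-C9 bond order of 1.45. Between the partners, partner A has given up 0.07 e of charge at the transition state, and partner B has taken up 0.07 e of charge at the transition state. Of the stretching of the two forming bonds in the imaginary mode, C7-C6 makes up 45%.

How far the new bonds have come is the remaining question. The saddle point has a C7-C6 bond order of 0.24 at the transition state and a C9-C3 bond order of 0.25. The two forming bonds have made 25% of their change in bond order on average. At the transition state, C9-C3 and C7-C6 are about equally far along, and along the path C9-C3 and C7-C6 change together. The blind forecast that the transition state would be early holds: the saddle point is early.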